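`Cl[C:1]#[N+:6][N-:3]c1ccccc1` carries a chlorine on C1 and a phenyl ring on N3. The alkene `CS(=O)(=O)[C:5](C)=[CH2:8]` carries a methyl group and a methylsulfonyl group on C5, and C8 is a bare methylene end. In the other member, `CC(=O)[C:5](C)=[CH2:8]`, an acetyl group stands on C5 in place of the methylsulfonyl group, and nothing else differs.

The reaction as drawn is `Cl[C:1]#[N+:6][N-:3]c1ccccc1.CS(=O)(=O)[C:5](C)=[CH2:8]>>CS(=O)(=O)[C@@:5]1(C)[C:1](Cl)=[N:6][N:3](c2ccccc2)[CH2:8]1`. C1-C5 and N3-C8 form, and a ring of five atoms closes. The varied group stands on C5, an atom that gains a bond.

How should the group act on the barrier? The forecaster reasoned that the barrier would hang on how far the group on C5 would pull down the acceptor orbital of the alkene. It reasoned that a carbonyl conjugated with the double bond would pull that orbital down strongly. The methylsulfonyl group was thought to withdraw less efficiently. The forecaster expected a tetrahedral group on C5 to add to the distortion on the way to the transition state. The forecaster concluded that the acetyl member would have the lower barrier, and it guessed a size for the gap.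

The level is ωB97M-V/def2-TZVP//B3LYP-D3(BJ)/def2-SVP in the gas phase, the energies are given in electronic energy and a barrier is counted from the separated molecules, unless something else is named. On the direction of the effect, the blind forecast that the acetyl member would have the lower barrier does not hold: the barrier in electronic energy above the separated molecules at ωB97M-V/def2-TZVP//B3LYP-D3(BJ)/def2-SVP in the gas phase for the methylsulfonyl member, -0.4 kcal/mol, is lower than that for the acetyl member, 1.0 kcal/mol. The blind forecast of 2.0 kcal/mol for the gap by which the acetyl member would lie below the other, both barriers taken in electronic energy above the separated molecules at ωB97M-V/def2-TZVP//B3LYP-D3(BJ)/def2-SVP in the gas phase, came out 3.4 kcal/mol too large.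

What does the swap on C5 do to the barrier? In the calculation, the barrier in electronic energy above the separated molecules at ωB97M-V/def2-TZVP//B3LYP-D3(BJ)/def2-SVP in the gas phase of the methylsulfonyl member lies 1.4 kcal/mol below that of the acetyl member.

The group sits on C5. The bond to ask about at that carbon is C1-C5. The calculation finds that C1-C5 at the transition state of the methylsulfonyl member, 2.37 Å, is shorter than that bond at the transition state of the acetyl member, 2.41 Å.

Bond orders are Wiberg bond orders in the IAO basis, at B3LYP-D3(BJ)/def2-SVP. How far have the forming bonds come? The two members are about the same in the N3-C8 distance and the mean share of their change in bond order that the two forming bonds have made, all at the transition state. The transition state is early in both members.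

How do the two forming bonds stand within each member? N3-C8 and C1-C5 are about equally far along at the transition state of the methylsulfonyl member, and N3-C8 and C1-C5 are about equally far along at the transition state of the acetyl member. The methylsulfonyl member has a synchronicity of 0.99 at the transition state of the methylsulfonyl member, and the acetyl member has a synchronicity of 0.94 at the transition state of the acetyl member.

Where does the step end? The reaction energy in electronic energy between the separate, relaxed molecules of the two sides at ωB97M-V/def2-TZVP//B3LYP-D3(BJ)/def2-SVP in the gas phase for the acetyl member, -73.9 kcal/mol, and that for the methylsulfonyl member, -74.4 kcal/mol, are about the same.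

How far does the effect hang on the level? The barrier in electronic energy above the separated molecules at B3LYP-D3(BJ)/def2-SVP in the gas phase for the acetyl member, -3.3 kcal/mol, is higher than that for the methylsulfonyl member, -6.9 kcal/mol.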